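The bonds to be made in `CO/[CH:6]=[CH:5]\[CH:9]=[CH2:1].CCOC(=O)[C:3]#[CH:2]>>CCOC(=O)[C:3]1=[CH:2][CH2:1][CH:9]=[CH:5][C@H:6]1OC` are C1-C2 and C6-C3, both between carbon atoms. C1 is the methylene end of `[CH2:1]=[CH:9]/[CH:5]=[CH:6]\OC`, and C6 is the carbon at its other end, which bears the methoxy group. C2 and C3 are the two carbons of the triple bond in `[CH:2]#[C:3]C(=O)OCC`, with the ester group on C3. The other changes are changes of bond type. C5-C6 drops to a single bond, C1-C9 drops to a single bond, C9-C5 rises to a double bond, and C2-C3 drops to a double bond. In the drawn product, C1, C2, C3, C6, C5 and C9 make up a ring of six carbons, with the methoxy group on C6 and the ester group on C3.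

At the saddle point the reacting atoms form a ring of six atoms. That saddle point and the minima on both sides were optimised at B3LYP-D3(BJ)/def2-SVP in the gas phase, and each further level enters as a single point on those geometries. How high does the saddle point stand above the separated molecules? How far does that number differ from level to level? As drawn, from left to right, this step is a Diels-Alder reaction with an alkyne as the dienophile. Turning an acyl group about its bond to the alkyne carbon can give more than one saddle point, and only one of them is given here, so its barrier is not shown to be the lowest; in a check of twelve reactions of ester and ketone alkynes (b3lyp-d3bj with def2-svp, three starts each, one group turned) two or three were found, the next about as high as the lowest on ten.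

Unless the sentence names something else, read every energy as electronic energy at B3LYP-D3(BJ)/def2-SVP in the gas phase and every barrier as measured from the separated molecules. The first change of level exchanges the functional and keeps the basis set. In the calculation, going from B3LYP-D3(BJ)/def2-SVP to PBE0-D3(BJ)/def2-SVP//B3LYP-D3(BJ)/def2-SVP, in electronic energy in the gas phase, lowers the barrier, counted from the separated molecules, by 1.6 kcal/mol. The second change exchanges functional and basis set alike. On the same geometries, going from B3LYP-D3(BJ)/def2-SVP to ωB97M-V/def2-TZVP//B3LYP-D3(BJ)/def2-SVP, in electronic energy in the gas phase, raises the barrier, counted from the separated molecules, by 8.6 kcal/mol.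

What are the barriers themselves? The starting figure is a 10.3 kcal/mol barrier above the separated molecules, in electronic energy at B3LYP-D3(BJ)/def2-SVP in the gas phase. The next single point yields an 8.7 kcal/mol barrier above the separated molecules, in electronic energy at PBE0-D3(BJ)/def2-SVP//B3LYP-D3(BJ)/def2-SVP in the gas phase. The third figure of the series is an 18.9 kcal/mol barrier above the separated molecules, in electronic energy at ωB97M-V/def2-TZVP//B3LYP-D3(BJ)/def2-SVP in the gas phase.

What energy separates the two sides of the step? The optimised minima give a reaction energy of -67.7 kcal/mol between the separate, relaxed molecules of the two sides, in electronic energy at B3LYP-D3(BJ)/def2-SVP in the gas phase. The next single points yield a reaction energy of -77.2 kcal/mol between the separate, relaxed molecules of the two sides, in electronic energy at PBE0-D3(BJ)/def2-SVP//B3LYP-D3(BJ)/def2-SVP in the gas phase. The series ends with a reaction energy of -66.5 kcal/mol between the separate, relaxed molecules of the two sides, in electronic energy at ωB97M-V/def2-TZVP//B3LYP-D3(BJ)/def2-SVP in the gas phase.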